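Let us start with what is on the board. One partner is `COc1cccc([C:7](=[O:2])[CH:9]=[C:8]=[O:3])c1`. C7 carries the methoxy-substituted phenyl ring and the acyl oxygen O2, and it is joined through the methine carbon C9 to the ketene carbon C8, which carries O3. The chain O2, C7, C9, C8 therefore has an oxygen at one end and the ketene carbon at the other. The second partner is `C[C:5]#[CH:6]`, with a triple bond between C5 and C6. C5 bears the methyl group and C6 bears a hydrogen. That methyl group is what tells the two ends of the triple bond apart, and it gives us a fork.

Each end of the chain has to bond to one carbon of the triple bond. On one branch, the substituted carbon at acyl oxygen path, O2-C5 forms and C8-C6 forms: `COc1cccc([C:7](=[O:2])[CH:9]=[C:8]=[O:3])c1.C[C:5]#[CH:6]>>COc1cccc(-[c:7]2[o:2][c:5](C)[cH:6][c:8](=[O:3])[cH:9]2)c1`. On the other branch, the substituted carbon at ketene carbon path, O2-C6 forms and C8-C5 forms: `COc1cccc([C:7](=[O:2])[CH:9]=[C:8]=[O:3])c1.C[C:5]#[CH:6]>>COc1cccc(-[c:7]2[o:2][cH:6][c:5](C)[c:8](=[O:3])[cH:9]2)c1`. The products are `COc1cccc(-c2cc(=O)cc(C)o2)c1` and `COc1cccc(-c2cc(=O)c(C)co2)c1`. Each drawn product holds a six-membered ring. In the first the methyl group stands on a ring carbon bonded to the ring oxygen, and in the second on a ring carbon bonded to the carbonyl carbon.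

The forecaster reasoned that C8 would be by far the most electrophilic atom of the chain, with O2 as its nucleophilic end. The forecaster thought that the methyl group would polarise the triple bond. C6 should then be the better nucleophilic site, while C5 should be better able to carry positive charge. The forecaster argued that the opposite pairing would place a developing cation on a terminal carbon without methyl support. The forecaster expected that the path with C6 on C8 and C5 on O2 would have the lower barrier. The forecaster also guessed a size for the gap between the two barriers.

What follows is electronic energy at ωB97M-V/def2-TZVP on geometries from B3LYP-D3(BJ)/def2-SVP in the gas phase wherever nothing else is named, with each barrier counted from the separated molecules. The blind forecast that the substituted carbon at acyl oxygen path would have the lower barrier holds: the barrier in electronic energy above the separated molecules at ωB97M-V/def2-TZVP//B3LYP-D3(BJ)/def2-SVP in the gas phase on the substituted carbon at ketene carbon path, 25.8 kcal/mol, is higher than that on the substituted carbon at acyl oxygen path, 20.4 kcal/mol. As for the size of the gap, the blind forecast of 3.0 kcal/mol for the gap by which the substituted carbon at acyl oxygen path would lie below the other, both barriers taken in electronic energy above the separated molecules at ωB97M-V/def2-TZVP//B3LYP-D3(BJ)/def2-SVP in the gas phase, came out 2.4 kcal/mol too small.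

Now we walk each path to its saddle point and look at the new bonds. We take the substituted carbon at acyl oxygen path and its optimised structure, which has lengths of 2.34 Å for O2-C5 and 1.98 Å for C8-C6 at the transition state of the substituted carbon at acyl oxygen path. We need a measure of progress too. The bond orders are of Wiberg's kind, in the IAO basis, at B3LYP-D3(BJ)/def2-SVP. On that measure, O2-C5 stands at 11% of its change in bond order at the transition state of the substituted carbon at acyl oxygen path, and C8-C6 stands at 37% of its change in bond order. At the transition state of the substituted carbon at acyl oxygen path, C8-C6 is further along than O2-C5.

Now we move to the substituted carbon at ketene carbon path, where the two carbons of the triple bond have traded partners. Its saddle point has lengths of 2.18 Å for O2-C6 and 2.10 Å for C8-C5 at the transition state of the substituted carbon at ketene carbon path. In the same structure, O2-C6 stands at 17% of its change in bond order, and C8-C5 stands at 31% of its change in bond order. Looking across the pair, the transition state is early in both paths.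

Back to the energies, where we set the two barriers side by side: the barrier in electronic energy above the separated molecules at ωB97M-V/def2-TZVP//B3LYP-D3(BJ)/def2-SVP in the gas phase of the substituted carbon at acyl oxygen path lies 5.4 kcal/mol below that of the substituted carbon at ketene carbon path. The substituted carbon at acyl oxygen path is favoured over the substituted carbon at ketene carbon path, of the paths computed.

What about the two products? The reaction energy in electronic energy between the separate, relaxed molecules of the two sides at ωB97M-V/def2-TZVP//B3LYP-D3(BJ)/def2-SVP in the gas phase on the substituted carbon at acyl oxygen path, -57.0 kcal/mol, is lower than that on the substituted carbon at ketene carbon path, -55.0 kcal/mol. Last, we take the same two saddle points at the level of the geometries, where the barrier in electronic energy above the separated molecules at B3LYP-D3(BJ)/def2-SVP in the gas phase on the substituted carbon at acyl oxygen path, 12.6 kcal/mol, is lower than that on the substituted carbon at ketene carbon path, 17.5 kcal/mol.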